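`C[C:6]([CH:8]=[CH2:7])=[CH2:9].C/[N:4]=[CH:2]/C1OCCO1`

I have two imines that differ at C2: what does that one group do to their reaction with the diene?

The single change is the group on C2: a 1,3-dioxolan-2-yl ring in one imine, `C/[N:4]=[CH:2]/C1OCCO1`, and an ethyl group in the other, `CC/[CH:2]=[N:4]/C`. The methyl group on N4 and the diene, `C=CC(=C)C`, are the same in both. Drawn with its labels, the reaction of the 1,3-dioxolan-2-yl member is `C[C:6]([CH:8]=[CH2:7])=[CH2:9].C/[N:4]=[CH:2]/C1OCCO1>>C[C:6]1=[CH:8][CH2:7][N:4](C)[C@H:2](C2OCCO2)[CH2:9]1`. Read the labels and you can see what has to happen: C9-C2 forms at one end and C7-N4 forms at the other, a six-membered ring closes, C2-N4, C6-C9 and C7-C8 drop to single bonds, and C6-C8 rises to a double bond. So the varied group sits directly on C2, an atom that gains a bond, and N4, the neighbour of C2, gains the other one.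

Two things are open. How high is the barrier with each group? And at the transition state, what has become of each new bond and of the charges on C2 and N4?

Start with the energy. Throughout, the level is ωB97M-V/def2-TZVP//B3LYP-D3(BJ)/def2-SVP in the gas phase, the energies are given in electronic energy and a barrier is counted from the separated molecules, unless something else is named. In the calculation, going from the 1,3-dioxolan-2-yl member to the ethyl member raises the barrier in electronic energy above the separated molecules at ωB97M-V/def2-TZVP//B3LYP-D3(BJ)/def2-SVP in the gas phase by 3.4 kcal/mol, from 22.1 kcal/mol to 25.5 kcal/mol.

Now take each transition state in turn, bond by bond. Here bond orders are Wiberg bond orders in the IAO basis and charges are IAO charges, at B3LYP-D3(BJ)/def2-SVP. The group stands on C2. The bond to ask about now is C9-C2, the one that C2 itself gains. How far has it come in each member, and what charge lies on its partner C9 and on C7? The two members are about the same in the share of its change in bond order that C9-C2 has made, the charge on C9 and the charge on C7, all at the transition state.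

Next comes the other new bond, the one at N4. How far has C7-N4 come? The share of its change in bond order that C7-N4 has made at the transition state of the 1,3-dioxolan-2-yl member, 40%, is smaller than that at the transition state of the ethyl member, 46%. Within the 1,3-dioxolan-2-yl member itself, at the transition state of the 1,3-dioxolan-2-yl member, C7-N4 and C9-C2 are about equally far along. For the position along the path, the transition state is early in both members.

Then the two atoms of C2-N4, the drawn double bond of each imine. What charge does each carry? At C2, the charge on C2 at the transition state of the 1,3-dioxolan-2-yl member, -0.03 e, is more negative than that at the transition state of the ethyl member, 0.01 e. At N4, the charge on N4 at the transition state of the ethyl member, -0.23 e, is more positive than that at the transition state of the 1,3-dioxolan-2-yl member, -0.26 e.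

Where does the step end? Each member closes to its ring product, `CC1=CCN(C)[C@H](C2OCCO2)C1` with the 1,3-dioxolan-2-yl ring and `CC[C@@H]1CC(C)=CCN1C` with the ethyl group. On the energy of that whole change, the reaction energy in electronic energy between the separate, relaxed molecules of the two sides at ωB97M-V/def2-TZVP//B3LYP-D3(BJ)/def2-SVP in the gas phase for the 1,3-dioxolan-2-yl member, -35.6 kcal/mol, is lower than that for the ethyl member, -32.4 kcal/mol.

Finally, for you to set beside that first pair of barriers, the barrier in electronic energy above the separated molecules at B3LYP-D3(BJ)/def2-SVP in the gas phase for the ethyl member, 19.9 kcal/mol, is higher than that for the 1,3-dioxolan-2-yl member, 14.0 kcal/mol.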